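Study note, for later. Groups first, straight off the drawing: `C/[N:8]=[N+:3](\C)[N-:2]C(=O)C(F)(F)F.c1coc([C:7]#[CH:4])c1>>C[N:8]1[N:3](C)[N:2](C(=O)C(F)(F)F)[C:7](c2ccco2)=[CH:4]1`. N8 carries a methyl group and is double-bonded to N3, which carries a second methyl group and the formal positive charge. N2, at the other end of this chain of three nitrogens, carries the formal negative charge and a trifluoroacetyl group, attached through its carbonyl carbon, with the three fluorines on the carbon beyond that. The partner is a furan ring with an ethynyl group on the ring carbon next to the oxygen. C7 is the alkyne carbon attached to the furan ring, and C4 is the terminal alkyne carbon with its one hydrogen.

Now the changes. Each end of the nitrogen chain takes one alkyne carbon: N8-C4 forms at the methyl-bearing end, and N2-C7 forms at the trifluoroacetyl-bearing end. This pairing puts the furan-bearing carbon on the acylated nitrogen. In the same step N8-N3 drops to a single bond and C4-C7 drops to a double bond. The product is an uncharged ring of five atoms, three nitrogens in a row closed by the two carbons, with C4 now bonded to N8 and C7 now bonded to N2.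

We have computed 47 reactions of this reaction's class ourselves and counted them into a card (a summary in numbers, counted over reactions of one class); as drawn, each of them is a 1,3-dipolar cycloaddition of an azimine to an alkyne; they all pair an azimine that bears methyl groups on its middle nitrogen and one end nitrogen and a group on the other, with a terminal alkyne; for each the path counted is the one that bonds the substituted carbon of the alkyne to the end nitrogen of the dipole that bears no methyl group; their size: 15 to 19 non-hydrogen atoms in all. Energies are electronic energies at ωB97M-V/def2-TZVP//B3LYP-D3(BJ)/def2-SVP in the gas phase; a barrier counts from the separated molecules. Half of the card's barriers lie under 15.1 kcal/mol, half over it; the middle eight tenths reach from 11.3 kcal/mol to 17.7 kcal/mol. Estimating each member by the median of all the others gives a mean absolute error of 2.4 kcal/mol, and 51% of the members come out within two kcal/mol. The card's estimate for this reaction, made without it, comes to 15.2 kcal/mol. Computed, this reaction's barrier comes to 12.4 kcal/mol. Of the card's barriers eight in ten fill a range, and this one lies inside it. At 2.8 kcal/mol too high, the estimate's miss is about as large as the card's mean error of 2.4 kcal/mol. At the saddle point, for N8-C4 eight of ten of the card's reactions have 1.96 Å to 2.06 Å, the card estimates 2.02 Å, and the calculation gives 2.01 Å; for N2-C7 eight of ten of the card's reactions have 2.24 Å to 2.46 Å, the card estimates 2.33 Å, and the calculation gives 2.39 Å. N2-C7 is the longer of the two forming bonds in the card's estimate and in the calculation alike.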